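Which bonds are made and broken in `Clc1ccccc1C[S:5][O:6][CH2:8][C:9]#[CH:3]>>Clc1ccccc1C[S@@:5]([CH:3]=[C:9]=[CH2:8])=[O:6]`, and how high is the barrier of this step?

The bond C3-S5 has to be made and the bond C8-O6 has to be broken. The step drawn here, read from left to right, is a [2,3]-sigmatropic rearrangement of a propargylic sulfenate to an allenyl sulfoxide. In the reactant a chain runs from S5 through O6 and C8 to C9 and ends at C3. S5 is divalent: it bears O6 and a benzylic methylene carbon, and that methylene stands on a benzene ring of six carbons with a chlorine on the neighbouring ring carbon. O6 is singly bonded to S5 and to C8. C8 is a methylene carbon with two hydrogens, joined by a single bond to C9. C9 and C3 are the two carbons of a terminal alkyne, and C3 bears one hydrogen. S5 and C3 are thus the two ends of the chain that have to be joined, and the link between O6 and C8 inside it is the one to be cut. At the saddle point the reacting atoms form a ring of five atoms: C3, C9, C8, O6 and S5. Three further bonds change their order between the drawn structures. C9-C8 rises to a double bond. O6-S5 rises to a double bond. C3-C9 is drawn triple in the reactant and double in the product. The product carries a new allene unit with C9 at its centre, a methylene end at C8, and at C3 one hydrogen and the new bond to S5. S5 now bears a doubly bonded oxygen and is drawn with a defined configuration.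

Barriers from the reactant at its lowest located minimum, in electronic energy, in the gas phase, on geometries optimised at B3LYP-D3(BJ)/def2-SVP. At M06-2X/def2-TZVP this step's barrier is 25.0 kcal/mol, at ωB97M-V/def2-TZVP 23.3 kcal/mol: a move by -1.7 kcal/mol. For that change the class's median is -1.7 kcal/mol over 42 steps computed alike; eight of ten lie between -2.4 kcal/mol and -1.3 kcal/mol; this step lies inside that span. For a next step of this class computed alike: add the class's median to the barrier at M06-2X/def2-TZVP and allow for 0.7 kcal/mol: in eight of ten or more of these steps the sum lay that near the barrier at ωB97M-V/def2-TZVP. For this step too the sum came within the allowance: 23.3 kcal/mol, 0.0 kcal/mol from its barrier at ωB97M-V/def2-TZVP; taken as it is, the barrier at M06-2X/def2-TZVP misses that at ωB97M-V/def2-TZVP by 1.7 kcal/mol; this step is itself among the 42 steps counted.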